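The ring of atoms in which the bonds change has five members at the saddle point of this step, `C[C:8]#[N+:3][O-:4].CC(=O)C1=CC(=O)[CH:5]=[CH:1]C1=O>>CC(=O)C1=CC(=O)[C@@H:5]2[C:8](C)=[N:3][O:4][C@@H:1]2C1=O`: C8, N3 and O4 from one molecule, C5 and C1 from the other. One partner, the nitrile oxide `C[C:8]#[N+:3][O-:4]`, reacts through a chain of three heavy atoms. C8 carries a methyl group and is triply bonded to N3, which bears a formal positive charge, and N3 is singly bonded to O4, which bears a formal negative charge. The other partner, `CC(=O)C1=CC(=O)[CH:5]=[CH:1]C1=O`, is a quinone: a six-membered ring with two ring carbonyl groups facing each other across it and two ring double bonds. One of these double bonds carries an acetyl group at one of its carbons. The other, C5-C1, has a hydrogen on each carbon, and this is the one that reacts. Its two ends are different. C1 is joined to the ring carbonyl carbon whose other neighbour bears the acetyl group, whereas C5 is joined to the ring carbonyl carbon whose other neighbour is the unsubstituted ring carbon. Which end takes which terminus of the chain? The drawn product `CC(=O)C1=CC(=O)[C@@H:5]2[C:8](C)=[N:3][O:4][C@@H:1]2C1=O` answers this: C8 is bonded to C5, and O4 to C1. Two bonds form in the same step, C8-C5 and O4-C1. The formal charges are absent from the product, which has a new five-membered ring of C5, C8, N3, O4 and C1, fused at C5-C1 to the old six-membered ring. The acetyl group, the two ring carbonyl groups and the other ring double bond are drawn unchanged.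

No structure was relaxed in a solvent: each number there rests on single points at the gas-phase geometries and is set against the gas phase; energies are electronic, at B3LYP-D3(BJ)/def2-SVP, the barrier counted from the complex of the two partners; 0.5 kcal/mol or less counts as about the same. The calculation gives this step a barrier of 14.6 kcal/mol in the gas phase. In the conductor-like model acetonitrile lowers the barrier by 0.2 kcal/mol and toluene lowers it by 0.1 kcal/mol: both count as about the same as in the gas phase. In SMD acetonitrile lowers the barrier by 0.2 kcal/mol and toluene raises it by 0.3 kcal/mol: both count as about the same as in the gas phase. Which of the two continuum models is used, the conductor-like one or SMD, moves the barrier by no more than 0.5 kcal/mol for either solvent. The charges are IAO charges. The labelled atoms are C8, N3 and O4 of the chain and C5 and C1 of the quinone ring; at them C8-C5 and O4-C1 form, C5-C1 drops to a single bond and C8-N3 drops to a double bond, while N3-O4 is drawn single on both sides. The labelled atoms bear 0.11 e less charge, whatever its sign, at the transition state than at the reactant end of the path. Of every 100 steps computed alike whose labelled atoms bear over 0.10 e less charge, signs aside, at the transition state, acetonitrile in the conductor-like model lowers the barrier in 31, leaves it about the same in 36 and raises it in 33: this step is one of the 36 with about the same barrier; in SMD acetonitrile leaves this step's barrier about the same.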